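`C[S@:3](=[O:2])[C@:8]1(c2ccco2)CCCC[CH2:5]1`

S3, bearing a methyl group and O2, sits on C8; C8 also carries a furan ring, and its ring neighbour C5 carries H5: `C[S@:3](=[O:2])[C@:8]1(c2ccco2)CCCC[CH2:5]1>>C[S:3][OH:2].c1coc([C:8]2=[CH:5]CCCC2)c1`. As drawn, from left to right, this step is a sulfoxide syn elimination. C8 and C5 belong to a cyclohexane ring, joined on the far side by four further methylene carbons. The furan ring is attached through its carbon next to the furan oxygen. The reactant is a sulfoxide, and S3 is its sulfur. Two molecules stand on the product side. One is methanesulfenic acid, with the methyl group and O2 on S3 and the former H5 on O2. The other is a cyclohexene whose double bond joins C8, the carbon bearing the furan ring, to C5, which now bears one hydrogen. The new bond is H5-O2. H5 passes from C5 to O2, and the H5-C5 bond is lost. The C8-S3 bond breaks, and the sulfur fragment stands as a separate molecule. C5-C8 rises to a double bond. The sulfur-oxygen bond is drawn double in the sulfoxide and single in the acid. The geometries come from B3LYP-D3(BJ)/def2-SVP and stay the same at both levels; a reaction energy is the difference between the separate, relaxed molecules of the two sides; the comparison is of electronic energies in the gas phase. This step's reaction energy reads 13.3 kcal/mol at M06-2X/def2-TZVP and 16.2 kcal/mol at ωB97M-V/def2-TZVP: the reaction energy shifts by +2.9 kcal/mol. Within the class, over 87 counted steps, the median shift is +1.9 kcal/mol, with eight of ten between +1.5 kcal/mol and +2.3 kcal/mol; among those counted, this step lies over that span. As to a further step of the class, add 1.9 kcal/mol to the value at M06-2X/def2-TZVP, and the result estimates that step's reaction energy at ωB97M-V/def2-TZVP; 0.4 kcal/mol is the margin, that span's farthest reach from its median; such a margin covers the move from one level to the other and says nothing of the error left at the second. On this step: 13.3 kcal/mol plus 1.9 kcal/mol gives 15.2 kcal/mol, where ωB97M-V/def2-TZVP gives 16.2 kcal/mol; the two values lie 1.0 kcal/mol apart, outside the margin.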